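Take the labelled reaction `C[c:1]1nc[cH:4][n:9][n:3]1.c1cncc([C:5]#[CH:2])c1>>C[c:1]1nc[cH:4][c:5](-c2cccnc2)[cH:2]1.[N:9]#[N:3]`: C1-C2 and C4-C5 have to be made, C1-N3 and N9-C4 have to be broken. As drawn, from left to right, this step is a Diels-Alder reaction of a triazine or pyridazine with an alkyne in which dinitrogen leaves in the same kinetic step. From the saddle point the path followed at this level leads down to the aromatic ring and dinitrogen and passes the bicyclic adduct's geometry without stopping at a minimum. The triazine, `C[c:1]1nc[cH:4][n:9][n:3]1`, is a six-membered ring of three nitrogens and three carbons. N3 and N9 are bonded to each other in it. C1 is bonded to N3, bears a methyl group, and has the third ring nitrogen as its other ring neighbour. C4 is bonded to N9 and carries one hydrogen, and an unlabelled ring carbon with its own hydrogen links C4 to that third nitrogen. C1 and C4 stand opposite each other across the ring, and these two carbons take up the alkyne. The alkyne, `[CH:2]#[C:5]c1cccnc1`, has a terminal carbon, C2, with one hydrogen, and an inner carbon, C5, with a pyridine ring attached through the position meta to that ring's nitrogen. N3 and N9 leave the ring as dinitrogen, `N#N`. The new ring in `C[c:1]1[cH:2][c:5](-c2cccnc2)[cH:4]cn1` is a pyridine of five carbons and one nitrogen: C1 bears the methyl group, C5 the pyridine ring brought in by the alkyne, and C2 and C4 one hydrogen each. Geometries from B3LYP-D3(BJ)/def2-SVP; on them electronic energies in the gas phase, barriers from the separated molecules. At B3LYP-D3(BJ)/def2-SVP this step's barrier is 20.5 kcal/mol, at ωB97M-V/def2-TZVP 23.9 kcal/mol: a move by +3.4 kcal/mol. Over 296 steps of the class, computed alike, that change has a median of +4.1 kcal/mol; its middle eight tenths run from +3.0 kcal/mol to +6.4 kcal/mol: this step lies inside that span. For a next step computed alike, put the ωB97M-V/def2-TZVP barrier at the B3LYP-D3(BJ)/def2-SVP barrier plus the class's median, allowance 2.3 kcal/mol: no fewer than eight of ten counted steps lay within the allowance. The bare distance between this step's two barriers is 3.4 kcal/mol; the class's median added gives a sum of 24.6 kcal/mol, 0.7 kcal/mol away: within the allowance. The 296 steps counted include this step.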